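`CC(=O)[C@H:8]([O:6][C:1](C)=[O:2])[CH2:9]C(F)(F)F`

Student: How much does the barrier of this step depend on the level of theory?

Tutor: Let us begin with the ring of atoms in which the bonds change. At the saddle point the reacting atoms form a ring of six atoms, running C8, O6, C1, O2, H9, C9 and back to C8. Here is the step as drawn: `CC(=O)[C@H:8]([O:6][C:1](C)=[O:2])[CH2:9]C(F)(F)F>>C[C:1]([OH:2])=[O:6].CC(=O)/[CH:8]=[CH:9]\C(F)(F)F`. The step drawn here, read from left to right, is an ester pyrolysis (syn elimination of an acid from a carboxylic or carbonic ester).

Now read the structures. In the reactant, C8 carries the ester oxygen O6 and a carbonyl group that takes no part in the change, while C9 carries H9 and the trifluoromethyl group. The carbonyl oxygen O2 of the ester reaches for H9. H9-O2 forms, H9-C9 breaks and C8-O6 breaks. C9-C8 rises to a double bond, O6-C1 rises to a double bond, and C1-O2 drops to a single bond. One molecule has become two: the acid `CC(=O)O` and the second product `CC(=O)/C=C\C(F)(F)F`.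

The saddle point and the minima on both sides were optimised at B3LYP-D3(BJ)/def2-SVP, and each further level here is a single point on those geometries. Two things are open. How high is the barrier at the level of the geometry, and how far does the number differ at each of the others? What does the reaction energy come to at each?

For the numbers, the level is B3LYP-D3(BJ)/def2-SVP in the gas phase, the energies are given in electronic energy and a barrier is counted from the reactant at its lowest located minimum, unless something else is named. The calculation assigns the step a barrier of 51.9 kcal/mol above the reactant at its lowest located minimum, in electronic energy at B3LYP-D3(BJ)/def2-SVP in the gas phase. Beside it stands a reaction energy that comes to 28.2 kcal/mol between the separate, relaxed molecules of the two sides, in electronic energy at B3LYP-D3(BJ)/def2-SVP in the gas phase.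

Next comes B3LYP/def2-SVP. With it, the step has a barrier of 52.0 kcal/mol above the reactant at its lowest located minimum, in electronic energy at B3LYP/def2-SVP//B3LYP-D3(BJ)/def2-SVP in the gas phase. For the two sides, the computed figure is a reaction energy that comes to 23.0 kcal/mol between the separate, relaxed molecules of the two sides, in electronic energy at B3LYP/def2-SVP//B3LYP-D3(BJ)/def2-SVP in the gas phase. Going from B3LYP-D3(BJ)/def2-SVP to B3LYP/def2-SVP//B3LYP-D3(BJ)/def2-SVP, in electronic energy in the gas phase, moves the barrier, counted from the reactant at its lowest located minimum, by 0.1 kcal/mol: the two values count as about the same.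

Then the basis set changes, in B3LYP-D3(BJ)/def2-TZVP. The step now carries a barrier of 51.1 kcal/mol above the reactant at its lowest located minimum, in electronic energy at B3LYP-D3(BJ)/def2-TZVP//B3LYP-D3(BJ)/def2-SVP in the gas phase. Its two sides are separated by a reaction energy that comes to 20.7 kcal/mol between the separate, relaxed molecules of the two sides, in electronic energy at B3LYP-D3(BJ)/def2-TZVP//B3LYP-D3(BJ)/def2-SVP in the gas phase. Going from B3LYP-D3(BJ)/def2-SVP to B3LYP-D3(BJ)/def2-TZVP//B3LYP-D3(BJ)/def2-SVP, in electronic energy in the gas phase, moves the barrier, counted from the reactant at its lowest located minimum, by 0.8 kcal/mol: the two values count as about the same.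

Another functional enters with M06-2X/def2-TZVP. What does the step cost there? The answer is a barrier of 58.9 kcal/mol above the reactant at its lowest located minimum, in electronic energy at M06-2X/def2-TZVP//B3LYP-D3(BJ)/def2-SVP in the gas phase. Alongside stands a reaction energy that comes to 25.2 kcal/mol between the separate, relaxed molecules of the two sides, in electronic energy at M06-2X/def2-TZVP//B3LYP-D3(BJ)/def2-SVP in the gas phase. Going from B3LYP-D3(BJ)/def2-SVP to M06-2X/def2-TZVP//B3LYP-D3(BJ)/def2-SVP, in electronic energy in the gas phase, raises the barrier, counted from the reactant at its lowest located minimum, by 7.0 kcal/mol.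

The remaining functional appears with two basis sets, and we take ωB97X-D/6-311+G(d,p) to begin with. The step has a barrier of 56.4 kcal/mol above the reactant at its lowest located minimum, in electronic energy at ωB97X-D/6-311+G(d,p)//B3LYP-D3(BJ)/def2-SVP in the gas phase. With it comes a reaction energy that comes to 23.9 kcal/mol between the separate, relaxed molecules of the two sides, in electronic energy at ωB97X-D/6-311+G(d,p)//B3LYP-D3(BJ)/def2-SVP in the gas phase. Going from B3LYP-D3(BJ)/def2-SVP to ωB97X-D/6-311+G(d,p)//B3LYP-D3(BJ)/def2-SVP, in electronic energy in the gas phase, raises the barrier, counted from the reactant at its lowest located minimum, by 4.5 kcal/mol.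

That leaves ωB97X-D/def2-TZVP. Here the calculation arrives at a barrier of 56.5 kcal/mol above the reactant at its lowest located minimum, in electronic energy at ωB97X-D/def2-TZVP//B3LYP-D3(BJ)/def2-SVP in the gas phase. Beside that number stands a reaction energy that comes to 23.4 kcal/mol between the separate, relaxed molecules of the two sides, in electronic energy at ωB97X-D/def2-TZVP//B3LYP-D3(BJ)/def2-SVP in the gas phase. Going from B3LYP-D3(BJ)/def2-SVP to ωB97X-D/def2-TZVP//B3LYP-D3(BJ)/def2-SVP, in electronic energy in the gas phase, raises the barrier, counted from the reactant at its lowest located minimum, by 4.6 kcal/mol.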